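Start with the drawings. The first partner is `[CH:4]#[N+:5][NH-:1]`, a chain of three heavy atoms. C4 at one end carries one hydrogen, N5 in the middle carries the formal plus charge, and N1 at the other end carries one hydrogen and the formal minus charge. The second partner is `Clc1cccc(C[C:3]#[CH:9])c1`, an alkyne with the triple bond C3-C9. C9 carries a hydrogen and nothing else. C3 carries the methylene group, which links it to a benzene ring with a chlorine in the meta position. So one end of the alkyne is bare and the other holds the benzyl group.

The fork: each end of the chain must bond to one end of the alkyne, and a ring of five atoms closes. There are two ways to pair them up, and in each, two bonds form. The substituted carbon at nitrogen path is `[CH:4]#[N+:5][NH-:1].Clc1cccc(C[C:3]#[CH:9])c1>>Clc1cccc(C[c:3]2[nH:1][n:5][cH:4][cH:9]2)c1`, where C4-C9 forms and N1-C3 forms, putting the benzyl group on the ring carbon bonded to N1. The substituted carbon at carbon path is `[CH:4]#[N+:5][NH-:1].Clc1cccc(C[C:3]#[CH:9])c1>>Clc1cccc(C[c:3]2[cH:4][n:5][nH:1][cH:9]2)c1`, where C4-C3 forms and N1-C9 forms, putting the benzyl group on the ring carbon bonded to C4.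

Now the forecaster's reasoning from the structures alone. The forecaster reasoned that the filled frontier orbital of the dipole would do the main work and would have its largest coefficient on C4. It reasoned that the benzyl group would push density toward C3 and polarise the empty orbital of the alkyne toward C9, a premise that is probably mistaken, since such a group usually shifts π density toward C9 and leaves the empty orbital slightly larger on C3. On that premise, the forecaster expected that matching large with large would pair C4 with C9 and leave N1 for C3. The forecaster judged that the benzyl group would meet less repulsion beside the forming bond at N1, which it pictured as the looser one. The forecaster expected that the substituted carbon at nitrogen path would have the lower barrier.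

What follows is electronic energy at ωB97M-V/def2-TZVP on geometries from B3LYP-D3(BJ)/def2-SVP in the gas phase, with each barrier counted from the separated molecules, wherever nothing else is named. The blind forecast that the substituted carbon at nitrogen path would have the lower barrier does not hold: the barrier in electronic energy above the separated molecules at ωB97M-V/def2-TZVP//B3LYP-D3(BJ)/def2-SVP in the gas phase on the substituted carbon at carbon path, 8.6 kcal/mol, and that on the substituted carbon at nitrogen path, 7.7 kcal/mol, are about the same. For the gap between the two transition states, the barrier in electronic energy above the separated molecules at ωB97M-V/def2-TZVP//B3LYP-D3(BJ)/def2-SVP in the gas phase of the substituted carbon at nitrogen path and that of the substituted carbon at carbon path lie 0.9 kcal/mol apart, which counts as about the same. The substituted carbon at nitrogen path and the substituted carbon at carbon path lie too close to name a winner.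

Next, the transition states themselves. In each one the reacting atoms form a ring of five atoms. By bond order is meant the Wiberg bond order in the IAO basis, by charge the IAO charge, at B3LYP-D3(BJ)/def2-SVP. How far along the way do they sit? The transition state is early in both paths. Now the forming bonds, path by path: at the transition state of the substituted carbon at nitrogen path, C4-C9 and N1-C3 are about equally far along. Likewise, C4-C3 and N1-C9 are about equally far along at the transition state of the substituted carbon at carbon path. Put into one number, the synchronicity at the transition state of the substituted carbon at carbon path, 0.96, is larger than that at the transition state of the substituted carbon at nitrogen path, 0.88. On bond progress and the two end atoms of the chain, the two paths are about the same in the mean share of their change in bond order that the two forming bonds have made, the charge on C4 and the charge on N1, all at the transition state.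

That leaves the alkyne carbons to look at. The nitrogen-bound option shows C9 with a charge of -0.24 e at the transition state of the substituted carbon at nitrogen path and C3 with a charge of -0.02 e. The other option shows C9 with a charge of -0.22 e at the transition state of the substituted carbon at carbon path and C3 with a charge of -0.06 e.

Then the two ring products. On that side, the reaction energy in electronic energy between the separate, relaxed molecules of the two sides at ωB97M-V/def2-TZVP//B3LYP-D3(BJ)/def2-SVP in the gas phase on the substituted carbon at carbon path, -110.1 kcal/mol, is higher than that on the substituted carbon at nitrogen path, -112.1 kcal/mol.

Last item for my notes: the barrier in electronic energy above the separated molecules at B3LYP-D3(BJ)/def2-SVP in the gas phase on the substituted carbon at nitrogen path, 4.3 kcal/mol, is lower than that on the substituted carbon at carbon path, 5.7 kcal/mol.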